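`c1cc(-c2ccc([c:4](c2)[NH:1][C:6](=[O:5])[C:3]2=CN(C(=O)C[C@H]2c2ccc(cc2)F)C)F)c([nH]n1)=O`

Start with the neighbours of the moving part. C6 carries the carbonyl oxygen O5 and is bonded to C3, a ring carbon joined by a double bond to a ring carbon attached to the ring nitrogen. On its other side, C3 meets the stereogenic ring carbon bearing the fluorophenyl group. N1 carries H1 and an aryl ring, entered at C4, with a fluorine on the ring carbon beside C4 and a pyridazinone ring further around.

`c1cc(-c2ccc([c:4](c2)[NH:1][C:6](=[O:5])[C:3]2=CN(C(=O)C[C@H]2c2ccc(cc2)F)C)F)c([nH]n1)=O`

The moving part is C6-N1. What happens here is a rotation around the bond from carbon to nitrogen in an N-aryl amide. Start and finish share the same drawing, and all the action sits at this bond. The source of both geometries and energies is OrbMol v2, which is a neural network potential.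

The forecaster had the drawing, the kind of step and a note on the starting form, and no number. It took the start as the usual extended amide, with C4 beside O5 and H1 pointing away, and charged the main cost to the nitrogen lone pair losing its donation into the carbonyl as the bond turned. It judged that donation already weak, as the lone pair was partly shared with the fluorinated ring and C6 received electron density from the ring nitrogen through the double bond at C3, much like a stretched urea. A weak contact between the fluorine and H1 in the planar start seemed likely to add a little to the barrier, while crowding at C3 seemed likely to take a little off, as the aryl group at the saddle sat perpendicular to the carbonyl plane and gained some relief. The distant pyridazinone, it reasoned, had no direct part in the matter. It settled on a barrier below that of a simple anilide, with C6-N1 stretching to nearly a single bond at the saddle.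

Now for the calculation. OrbMol v2 was fitted to ωB97M-V/def2-TZVPD. Energy comes before shape in these notes. Gas-phase electronic energy is meant, counted from the starting form, if nothing else is said. The calculation yields a saddle point 9.0 kcal/mol above the start in electronic energy and a barrier of 9.5 kcal/mol in free energy (298 K, one atmosphere, Grimme's treatment of low modes). The path began from one starting conformer. The guess of 14.5 kcal/mol for the barrier in electronic energy turned out 5.5 kcal/mol too high. End minus start is -0.1 kcal/mol in electronic energy, too little to call one the lower, and the free energy of the step at 298 K comes to 0.7 kcal/mol.

Next comes the path, following the atoms around the bond. C4 and H1 trade places: C4 is on the side of O5 at the outset, H1 at the finish. At the top both groups on N1 lean toward O5, one on each face of the carbonyl plane. The torsion O5-C6-N1-H1 reads 76° at the top, against about 160° at the outset and about 15° at the finish. At the top the torsion angle O5-C6-N1-C4 comes to -56°; it is about 0° at the outset and about -145° at the finish. C3-C6 turns as well on the way, and a turn about N1-C4 comes with the motion.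

Now look at the bond lengths. At the outset C6-N1 is 1.38 Å, at the top 1.45 Å, at the finish 1.40 Å. The guess for the axis at the saddle point, 1.43 Å, lay 0.02 Å too short. At the outset C6-C3 is 1.49 Å, at the top 1.46 Å, at the finish 1.47 Å, and C6-O5 is 1.22 Å at the outset, 1.21 Å at the top and 1.22 Å at the finish.

One last item goes in these notes. The sum of the three bond angles at N1 is 358° at the outset, about 340° at the top and 356° at the finish. Only one of the two paths over the top was computed.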